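Here is the reaction as drawn: `[CH:8]#[N+:9][S-:2].C[C:3](C)=[CH:5]c1ccco1>>C[C:3]1(C)[S:2][N:9]=[CH:8][C@H:5]1c1ccco1`. Start with what sits on the reacting atoms. In `[CH:8]#[N+:9][S-:2]` the chain runs C8, N9, S2, with a single hydrogen on C8, a formal plus charge on N9 and a formal minus charge on S2. In `C[C:3](C)=[CH:5]c1ccco1` the alkene carbon C3 carries two methyl groups, while C5 carries one hydrogen and the furan ring.

As drawn, from left to right, this step is a 1,3-dipolar cycloaddition of a nitrile sulfide to an alkene. C8-C5 forms and S2-C3 forms. C5-C3 drops to a single bond, and C8-N9 goes from the drawn triple bond to a double bond. The product has a five-membered ring with one sulfur and one nitrogen in it.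

From these structures the step should run downhill. The forecaster reasoned that trading pi bonds for new single bonds would pay for this, and that the fragile, high-energy dipole would add to the gain. It expected the furan's lost conjugation with the alkene to trim that gain, and it thought the weak sulfur-carbon bond at the doubly methylated C3 would do the same. For the climb, the forecaster reasoned that a soft dipole with a small orbital gap should add easily. It expected the two methyl groups on C3 and the trisubstituted alkene to push the barrier above that of a simple terminal alkene.

How high, then, is the climb? What follows is electronic energy at ωB97M-V/def2-TZVP on geometries from B3LYP-D3(BJ)/def2-SVP in the gas phase wherever nothing else is named, with each barrier counted from the separated molecules. The calculation arrives at an 11.6 kcal/mol barrier in electronic energy above the separated molecules at ωB97M-V/def2-TZVP//B3LYP-D3(BJ)/def2-SVP in the gas phase. The blind forecast of 13.0 kcal/mol for the barrier in electronic energy above the separated molecules at ωB97M-V/def2-TZVP//B3LYP-D3(BJ)/def2-SVP in the gas phase lies 1.4 kcal/mol over the calculated value and counts as a hit.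

Now the other zero. From there the climb comes out as a 19.2 kcal/mol barrier in electronic energy above the complex of the two partners at ωB97M-V/def2-TZVP//B3LYP-D3(BJ)/def2-SVP in the gas phase. Counted from the complex of the two partners the barrier in electronic energy at B3LYP-D3(BJ)/def2-SVP in the gas phase is 8.7 kcal/mol higher than counted from the separated molecules. Keep basis-set superposition in mind: with a double-zeta basis, partners that sit close use each other's basis functions, so the complex and the saddle point both come out a few kcal/mol too low relative to the separated molecules.

Next, keep the geometries and change the method. On the geometries optimised at B3LYP-D3(BJ)/def2-SVP, the saddle point's and those of the minima on both sides, the barrier in electronic energy above the separated molecules in the gas phase comes to 7.6 kcal/mol at B3LYP-D3(BJ)/def2-SVP, 7.4 kcal/mol at B3LYP-D3(BJ)/6-31G(d), 11.3 kcal/mol at M06-2X/6-31G(d), 12.3 kcal/mol at ωB97X-D/6-311+G(d,p) and 11.6 kcal/mol at ωB97M-V/def2-TZVP. Staying with the same functional, set against B3LYP-D3(BJ)/def2-SVP, B3LYP-D3(BJ)/6-31G(d)//B3LYP-D3(BJ)/def2-SVP moves the barrier, counted from the separated molecules, by 0.2 kcal/mol, which counts as about the same, both in electronic energy in the gas phase. Moving to another functional, set against B3LYP-D3(BJ)/def2-SVP, M06-2X/6-31G(d)//B3LYP-D3(BJ)/def2-SVP raises the barrier, counted from the separated molecules, by 3.7 kcal/mol, both in electronic energy in the gas phase. And for the remaining comparison, set against B3LYP-D3(BJ)/def2-SVP, ωB97X-D/6-311+G(d,p)//B3LYP-D3(BJ)/def2-SVP raises the barrier, counted from the separated molecules, by 4.7 kcal/mol, both in electronic energy in the gas phase.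

That leaves where the step leads. The path ends with a -41.7 kcal/mol reaction energy in electronic energy between the minima at the two ends of the path at ωB97M-V/def2-TZVP//B3LYP-D3(BJ)/def2-SVP in the gas phase. The method used for the geometries returns a -31.2 kcal/mol reaction energy in electronic energy between the minima at the two ends of the path at B3LYP-D3(BJ)/def2-SVP in the gas phase. The whole reaction comes to a -50.5 kcal/mol reaction energy in electronic energy between the separate, relaxed molecules of the two sides at ωB97M-V/def2-TZVP//B3LYP-D3(BJ)/def2-SVP in the gas phase. The blind forecast of -48.0 kcal/mol for the reaction energy in electronic energy between the separate, relaxed molecules of the two sides at ωB97M-V/def2-TZVP//B3LYP-D3(BJ)/def2-SVP in the gas phase lies 2.5 kcal/mol over the calculated value.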